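In `CCC(=O)C[c:2]1[n:9][n:3][n:8](C)[n:6]1>>CCC(=O)C[C:2]#[N+:6][N-:8]C.[N:9]#[N:3]`, a methyl group sits on N8 and a methylene group on C2, and that methylene links C2 to the carbonyl carbon of an ethyl ketone. As drawn, from left to right, this step is a loss of dinitrogen from a 2-substituted tetrazole to a nitrile imine. The reactant `CCC(=O)C[c:2]1[n:9][n:3][n:8](C)[n:6]1` holds a ring of five atoms, one carbon and four nitrogens: C2 is bonded to N9 and N6, N3 to N9 and N8, and N8 to N6. Two of these ring bonds break, C2-N9 and N8-N3. N3 and N9, bonded to each other in the ring, leave as dinitrogen, `[N:9]#[N:3]`, in which N3-N9 is drawn as a triple bond. The other three ring atoms make up the open chain of the product `CCC(=O)C[C:2]#[N+:6][N-:8]C`, where C2-N6 is drawn as a triple bond, N6 carries a formal positive charge and N8, bonded to N6, a formal negative charge. C2 has the methylene carbon, N6 and N9 as neighbours in the reactant, and the methylene carbon and N6 in the product. N8 has N3, N6 and the methyl carbon as neighbours in the reactant, and N6 and the methyl carbon in the product. As its zero a barrier has the reactant at its lowest located minimum; no structure was relaxed in a solvent model: each such model acts on the gas-phase geometries as they are; one level serves throughout, B3LYP-D3(BJ)/def2-SVP, and the energies are electronic. In the gas phase this step's barrier is 44.2 kcal/mol; in a conductor-like polarizable continuum model of acetonitrile it is 47.6 kcal/mol: the change of medium shifts the barrier by +3.4 kcal/mol. With 274 steps of this class counted, a median shift of +3.0 kcal/mol is found, and a span of +1.0 kcal/mol to +3.6 kcal/mol for eight of ten; this step is one of the counted; it lies within that span. With a further step of the class in view, its barrier in the gas phase plus 3.0 kcal/mol stands for the one in the conductor-like model of acetonitrile; the margin on that is 2.0 kcal/mol, the farthest that the span runs from its median; the margin tells how well the one medium's barrier can stand in for the other's, nothing on the continuum model's accuracy; at 2.0 kcal/mol the margin is over half of the median's 3.0 kcal/mol: the rule says which way the barrier shifts rather than how far. Carried out on this step, the rule gives 44.2 kcal/mol plus 3.0 kcal/mol, that is 47.2 kcal/mol, beside 47.6 kcal/mol computed in the conductor-like model of acetonitrile, so that 0.4 kcal/mol lies between the two, inside the margin; with nothing added the gap would be 3.4 kcal/mol.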